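Study note, from the drawing, for what sits at the reacting atoms: `[CH2:7]=[NH+:9][CH2-:3].CC(C)(C)[CH:4]=[CH2:8]>>CC(C)(C)[C@H:4]1[CH2:3][NH:9][CH2:7][CH2:8]1`. As drawn, from left to right, this step is a 1,3-dipolar cycloaddition of an azomethine ylide to an alkene. On the left, the ylide `[CH2:7]=[NH+:9][CH2-:3]` has two methylene ends, C7 and C3, with N9 between them, and N9 carries one hydrogen. C7 is double-bonded to N9. N9 bears the formal positive charge and C3 the formal negative one. The alkene `[CH2:8]=[CH:4]C(C)(C)C` has a tert-butyl group and one hydrogen on C4; its other end, C8, is a methylene end. On the right stands a single molecule, the pyrrolidine `CC(C)(C)[C@@H:4]1[CH2:8][CH2:7][NH:9][CH2:3]1`, a five-membered ring that holds N9, with the tert-butyl group on C4. C4 is a stereocentre as drawn. Two bonds are new: C7-C8 forms, and C3-C4 forms, each joining an end of the ylide to an end of the alkene. C7-N9 drops to a single bond, and C8-C4 drops to a single bond. No bond between two atoms is gone. N9 and C3 carry no formal charge in the product. Energies, geometries and harmonic frequencies alike come from B3LYP-D3(BJ)/def2-SVP, gas phase; throughout this class two molecules become one; for both reaction energies the reactant side's energy is taken off the product side's: a difference between the separate, relaxed molecules of the two sides. For this step the calculation gives a reaction energy of -65.5 kcal/mol in electronic energy and of -59.1 kcal/mol with zero-point energy: its correction is +6.4 kcal/mol. Every vibration keeps some energy even at absolute zero, its zero-point energy; where two molecules join, part of their translation and rotation turns into new vibrations, which add to the product side's zero-point energy. For the 22,029 computed steps of whatever class in which two molecules become one, the largest with 28 non-hydrogen atoms, around a median of +4.5 kcal/mol, four in five of the corrections lie from +3.4 kcal/mol to +5.6 kcal/mol; for a similar step of a class not counted here: add 4.5 kcal/mol to its electronic reaction energy; margin 1.1 kcal/mol. That margin comes from the classes counted, most of them cycloadditions, and holds less often outside them. The 449 steps counted for this class have their median correction at +5.2 kcal/mol, and four in five of the corrections lie between +4.6 kcal/mol and +6.3 kcal/mol; this step's own correction lies over that range. On a further step of the class the estimate of the reaction energy with zero-point energy is its electronic reaction energy plus 5.2 kcal/mol, give or take 1.1 kcal/mol, as far as that range reaches from the median; neither margin says how accurate a reaction energy is at this level: each measures the spread of the correction. On this step, by the count of molecules alone, -65.5 kcal/mol plus 4.5 kcal/mol gives -61.0 kcal/mol, 1.9 kcal/mol from the computed -59.1 kcal/mol: outside the count's margin of 1.1 kcal/mol. With the class known, -65.5 kcal/mol plus 5.2 kcal/mol comes to -60.3 kcal/mol, which leaves 1.2 kcal/mol to the computed -59.1 kcal/mol, outside the class's margin of 1.1 kcal/mol; of the two the class's rule lands nearer.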